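When `C=C/[CH:1]=[N+:7](/C)[CH2-:6]` adds across the triple bond of `CO[C:5]#[C:4]C`, which pairing of the atoms has the lower barrier: C1 with C5, or C1 with C4?

In the nitrogen-containing molecule the reacting atoms are C1, N7 and C6. C1 carries a vinyl group and one hydrogen, N7 carries a methyl group and the positive formal charge, and C6 is a methylene end with the negative formal charge. One end of this chain is substituted and the other is not. In the other molecule the triple bond joins C5, which bears the methoxy group, to C4, which bears a methyl group, and here too the two ends are unlike. Each end of the chain takes one carbon of the triple bond, and a ring of five atoms closes, made up of C1, N7, C6, C4 and C5. That leaves two ways of pairing the ends.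

The methoxy-bearing carbon at substituted carbon path is drawn as `C=C/[CH:1]=[N+:7](/C)[CH2-:6].CO[C:5]#[C:4]C>>C=C[C@@H:1]1[N:7](C)[CH2:6][C:4](C)=[C:5]1OC`. Here C1-C5 forms and C6-C4 forms, which gives `C=C[C@H:1]1[C:5](OC)=[C:4](C)[CH2:6][N:7]1C`, with the methoxy-bearing C5 bonded to C1. The methoxy-bearing carbon at unsubstituted carbon path is drawn as `C=C/[CH:1]=[N+:7](/C)[CH2-:6].CO[C:5]#[C:4]C>>C=C[C@@H:1]1[N:7](C)[CH2:6][C:5](OC)=[C:4]1C`. Here C1-C4 forms and C6-C5 forms, which gives `C=C[C@H:1]1[C:4](C)=[C:5](OC)[CH2:6][N:7]1C`, with the methoxy-bearing C5 bonded to C6. The two products carry the same groups on the same ring, with the methoxy and methyl groups exchanged. On both paths C1-N7 drops to a single bond, and C4 and C5 end up joined by a double bond.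

Three questions are open. How far have the new bonds come at each transition state? How high is each barrier above the two separated molecules? And in what do the two transition states differ?

The bonds come before the energies. Bond orders are Wiberg bond orders in the IAO basis and charges are IAO charges, at B3LYP-D3(BJ)/def2-SVP. In both transition states the reacting atoms form a ring of five atoms. On the path that pairs C1 with C5, C1-C5 has covered 19% of the way to its product bond order at the transition state of the methoxy-bearing carbon at substituted carbon path, and C6-C4 has covered 20% of the way to its product bond order. On the path that pairs C1 with C4, C1-C4 has covered 11% of the way to its product bond order at the transition state of the methoxy-bearing carbon at unsubstituted carbon path, and C6-C5 has covered 22% of the way to its product bond order.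

Both paths begin at the same pair of molecules, and their barriers can be set directly side by side. As for the energies, unless something else is named, an energy here is an electronic energy at ωB97M-V/def2-TZVP on geometries from B3LYP-D3(BJ)/def2-SVP in the gas phase and a barrier is counted from the separated molecules. For the two paths, going from the methoxy-bearing carbon at substituted carbon path to the methoxy-bearing carbon at unsubstituted carbon path lowers the barrier in electronic energy above the separated molecules at ωB97M-V/def2-TZVP//B3LYP-D3(BJ)/def2-SVP in the gas phase by 1.6 kcal/mol, from 2.9 kcal/mol to 1.3 kcal/mol. In the calculation, the methoxy-bearing carbon at unsubstituted carbon path is favoured over the methoxy-bearing carbon at substituted carbon path, of the paths computed.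

How do the two products compare? The reaction energy in electronic energy between the separate, relaxed molecules of the two sides at ωB97M-V/def2-TZVP//B3LYP-D3(BJ)/def2-SVP in the gas phase on the methoxy-bearing carbon at substituted carbon path, -89.2 kcal/mol, and that on the methoxy-bearing carbon at unsubstituted carbon path, -89.6 kcal/mol, are about the same.

Attention now turns to the transition states themselves. Where on each path does the saddle point stand? The transition state is early in both paths. Do the two new bonds of a path keep pace with each other? For the path that pairs C1 with C5, C6-C4 and C1-C5 are about equally far along at the transition state of the methoxy-bearing carbon at substituted carbon path.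

Charges offer another comparison. At the ends of the three-atom chain, the two paths are about the same in the charge on C1 and the charge on C6, all at the transition state. What, then, do the two carbons of the triple bond carry at each saddle point? The path that pairs C1 with C5 has C5 with a charge of 0.08 e at the transition state of the methoxy-bearing carbon at substituted carbon path and C4 with a charge of -0.17 e. The path that pairs C1 with C4 has C5 with a charge of 0.08 e at the transition state of the methoxy-bearing carbon at unsubstituted carbon path and C4 with a charge of -0.16 e.

One comparison remains, on the barriers at the level of the geometries: the barrier in electronic energy above the separated molecules at B3LYP-D3(BJ)/def2-SVP in the gas phase on the methoxy-bearing carbon at unsubstituted carbon path, -1.4 kcal/mol, is lower than that on the methoxy-bearing carbon at substituted carbon path, 1.6 kcal/mol.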